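A: Start at the cyclohexane ring of `C1CC[C@]23[C@](C1)(CCCC2)[CH2:6][N:3]([C:5](=[O:2])[CH:1]1CCCCC1)[CH2:4]3` and walk inward.

B: Its ring carbon C1 carries the carbonyl carbon C5, which holds O2 and is bonded to N3. N3 sits in a five-membered ring with the methylene carbons C4 and C6, each bonded to a quaternary carbon of the cage. Those quaternary carbons are bonded to each other and shared by two six-membered rings.

A: And the moving part?

B: It is C5-N3. The motion is a turn around the carbon-nitrogen bond of a tertiary amide.

A: Who supplies the numbers?

B: The source of both geometries and energies is OrbMol v2 (a neural network potential).

A: What did the forecast reason from the drawing alone?

B: The forecaster read C5-N3 as the partial double bond of an amide, whose turning breaks the overlap between the nitrogen lone pair and the carbonyl, and took the ring at N3 to hold the nitrogen fairly planar and a good donor. The bulky quaternary centres lay beyond C4 and C6, too far out to touch the acyl group much. A symmetry axis through N3 and the middle of the central carbon-carbon bond appeared to swap C4 and C6, which made the two rotamers equivalent and left the energy change at essentially nothing, apart from some residual difference in ring conformation. The branched cyclohexyl group crowded whichever methylene lay on its side in the planar ground state, and the forecaster saw that strain partly relieved at the twisted saddle, which took a little off the barrier. With nothing around the molecule to stabilise the polar planar form, the barrier was also placed lower. At the saddle the nitrogen was expected to pyramidalise and lose its conjugation, which lengthened the axis.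

A: What did the calculation find for the geometry?

B: C5-N3 is 1.36 Å before the turn, 1.44 Å in the transition state and 1.36 Å after the turn. At the transition state the sum of the three bond angles at N3 comes to about 330°; it is 360° before the turn and 360° after the turn. At the transition state both groups on N3 lean toward O2, one on each face of the carbonyl plane. The torsion O2-C5-N3-C4 passes from about 5° before the turn to 59° in the transition state and to about -175° after the turn. The torsion angle O2-C5-N3-C6 is about 180° before the turn, -61° at the transition state and about 0° after the turn. The side of O2 is held by C4 before the turn and by C6 after the turn.

A: And the bonds at C5?

B: C5-O2 passes from 1.23 Å through 1.21 Å in the transition structure to 1.23 Å. At the saddle point C5-C1 reads 1.51 Å; it is 1.52 Å before the turn and 1.52 Å after the turn.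

A: What stands behind the energies?

B: The potential mimics ωB97M-V with def2-TZVPD. Now the profile. The zero is the starting minimum, with gas-phase electronic energy. The turn has a climb of 12.8 kcal/mol to the saddle point and a return barrier of 14.0 kcal/mol. The path was followed from a single initial conformer. The second minimum sits 1.2 kcal/mol below the first. Just one of the two paths over the top was computed.

A: How did the forecast fare?

B: On the barrier the forecaster offered 15.5 kcal/mol, which is 2.7 kcal/mol too high. For the end minus the start the guess came to 0.0 kcal/mol, 1.2 kcal/mol too high. The forecast of 1.44 Å for the axis at the saddle point met the computed value.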